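Student: Which bonds change when these two molecules join, and how far does the barrier of the step depend on the calculation behind it?

Tutor: Let us begin with the groups on the reacting atoms, and for that we need the reaction as drawn: `CC(=O)[N-:9][N+:8](C)=[CH2:1].CC(=O)O[CH:7]=[CH2:5]>>CC(=O)O[C@H:7]1[CH2:1][N:8](C)[N:9](C(C)=O)[CH2:5]1`. As drawn, from left to right, this step is a 1,3-dipolar cycloaddition of an azomethine imine to an alkene.

Take the left-hand molecule. C1 is a methylene end, carrying two hydrogens and joined by a double bond to N8. N8 carries a formal positive charge and a methyl group, and its third neighbour is N9. N9 carries a formal negative charge and an acetyl group, whose carbonyl carbon is bonded directly to it. C1, N8 and N9 thus form a chain, with the two opposite charges on neighbouring nitrogens.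

In the other molecule the reacting atoms are C7 and C5, joined by a double bond. C5 is a methylene end with two hydrogens. C7 carries one hydrogen and an acetate group, attached through its single-bonded oxygen.

Now the bonds. C1 pairs with C7, the carbon that holds the acetate group, and the new bond C1-C7 forms. N9 pairs with C5, the methylene end, and the new bond N9-C5 forms. C1-N8 drops to a single bond, and C7-C5 drops to a single bond.

What is new in the product is a five-membered ring with two adjacent nitrogens and no formal charges; N8 bears the methyl group, N9 the acetyl group, and C7, now a stereocentre, the acetate group.

Both barriers are electronic energies in the gas phase, counted from the separated molecules, on geometries from B3LYP-D3(BJ)/def2-SVP. +4.0 kcal/mol: by so much this step's barrier moves from B3LYP-D3(BJ)/def2-SVP, 6.1 kcal/mol, to B3LYP-D3(BJ)/def2-TZVP, 10.1 kcal/mol. Of its class 95 steps are computed alike: for them that move has a median of +4.2 kcal/mol, and eight of ten lie between +3.5 kcal/mol and +5.0 kcal/mol: this step lies inside that span. For a next step of this class computed alike: add the class's median to the barrier at B3LYP-D3(BJ)/def2-SVP and allow for 0.8 kcal/mol: in eight of ten or more of these steps the sum lay that near the barrier at B3LYP-D3(BJ)/def2-TZVP. This step's own sum, 10.3 kcal/mol, misses its barrier at B3LYP-D3(BJ)/def2-TZVP by 0.2 kcal/mol: within the allowance; with nothing added the two barriers lie 4.0 kcal/mol apart; this step is itself among the 95 steps counted.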